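What sits at the reacting atoms? In `CC(=O)[C:2]#[N+:7][N-:8]C` the chain C2, N7, N8 carries an acetyl group on C2 and a methyl group on N8, while N7, in the middle, bears no substituent. C2 is joined to N7 by a triple bond; the formal positive charge stands on N7 and the formal negative charge on N8. In `N#C[C:3](C#N)=[CH2:5]` C3 bears two cyano groups and is joined by a double bond to C5, a methylene end with two hydrogens.

What becomes of the two molecules as drawn? The whole reaction is `CC(=O)[C:2]#[N+:7][N-:8]C.N#C[C:3](C#N)=[CH2:5]>>CC(=O)[C:2]1=[N:7][N:8](C)[C:3](C#N)(C#N)[CH2:5]1`. As drawn, from left to right, this step is a 1,3-dipolar cycloaddition of a nitrile imine to an alkene.

Which bonds are new? Two bonds form. C2-C5 is a new bond from the acetyl-bearing carbon of the nitrile imine to the methylene end of the alkene. N8-C3 is a new bond from the methyl-bearing nitrogen to the carbon that holds both cyano groups. At the saddle point the reacting atoms form a ring of five atoms.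

Which of the bonds already present change? C2-N7, triple as drawn, drops to a double bond. C5-C3, double as drawn, drops to a single bond. N8-N7 is drawn as a single bond on both sides of the arrow.

What does the product hold that the starting molecules lack? It holds a five-membered ring, closed by the two new bonds, and it carries no formal charges. In that ring C3 now bears N8, C5 and both cyano groups.

Electronic energies in the gas phase, barriers from the complex of the two partners; both levels on geometries from B3LYP-D3(BJ)/def2-SVP. Counted from the separated molecules this step's barrier at B3LYP/def2-SVP is negative, -0.1 kcal/mol: the two first bind to a complex 3.1 kcal/mol below them, and the saddle point still lies below where they started; so the barriers here count from that complex. One caution: in a basis of this size each partner borrows the other's basis functions once the two are close, which lowers the complex and the transition state by a few kcal/mol against the separated molecules (basis-set superposition).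

This step's barrier is 3.0 kcal/mol at B3LYP/def2-SVP and 1.5 kcal/mol at B3LYP-D3(BJ)/def2-SVP: it moves by -1.5 kcal/mol. For that change the class's median is -2.2 kcal/mol over 285 steps computed alike; eight of ten lie between -3.2 kcal/mol and -1.2 kcal/mol; this step lies inside that span. For a next step of this class computed alike: add the class's median to the barrier at B3LYP/def2-SVP and allow for 1.0 kcal/mol: in eight of ten or more of these steps the sum lay that near the barrier at B3LYP-D3(BJ)/def2-SVP. For this step too the sum came within the allowance: 0.8 kcal/mol, 0.7 kcal/mol from its barrier at B3LYP-D3(BJ)/def2-SVP; with nothing added the two barriers lie 1.5 kcal/mol apart; this step is itself among the 285 steps counted.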